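As drawn, the reaction is `CO[c:8]1o[cH:9][cH:2][cH:5]1.FC[CH:4]=[O:1]>>CO[C@@:8]12O[C@@H:9]([CH:2]=[CH:5]1)[C@@H:4](CF)[O:1]2`. The methoxy group sits on C8, which also carries the ring oxygen of the furan. C9, the other carbon beside that oxygen, carries a hydrogen. On the other partner the fluoromethyl group sits on C4, the carbonyl carbon, and O1 is its oxygen. What must change? C9-C4 forms and C8-O1 forms. C2-C5 rises to a double bond, while C9-C2, C5-C8 and C4-O1 each drop to a single bond. As drawn, from left to right, this step is a hetero-Diels-Alder reaction of a diene with a heterodienophile.

What could be foreseen from these structures alone? The forecaster reasoned that the methoxy group made the furan a better donor and that the fluoromethyl group made the aldehyde a better acceptor. It thought that breaking up the stabilised furan ring would cost real energy at the saddle point. From the structures one would expect energy to be released as two pi bonds become two sigma bonds. The forecaster judged that the lost ring stabilisation and the bicyclic product would reduce that release.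

Before any height can mean anything, its terms have to be fixed. Unless something else is named, an energy here is an electronic energy at ωB97M-V/def2-TZVP on geometries from B3LYP-D3(BJ)/def2-SVP in the gas phase and a barrier is counted from the separated molecules. On those terms the calculation finds a 10.9 kcal/mol barrier at ωB97M-V/def2-TZVP//B3LYP-D3(BJ)/def2-SVP in the gas phase, in electronic energy, above the separated molecules. Concerning the height of the saddle, the blind forecast of 20.0 kcal/mol for the barrier in electronic energy above the separated molecules at ωB97M-V/def2-TZVP//B3LYP-D3(BJ)/def2-SVP in the gas phase lies 9.1 kcal/mol over the calculated value.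

Is that figure the whole answer? The kind of energy was a choice, so each alternative needs checking. With the vibrations of the zero point included, the climb comes out as a 13.2 kcal/mol barrier at ωB97M-V/def2-TZVP//B3LYP-D3(BJ)/def2-SVP in the gas phase, in electronic energy with zero-point energy, above the separated molecules. The enthalpy of activation is the heat content of the saddle point minus that of the starting molecules, with thermal motion and the pressure-volume term included. The calculation reports a 12.1 kcal/mol barrier at ωB97M-V/def2-TZVP//B3LYP-D3(BJ)/def2-SVP in the gas phase, in enthalpy, above the separated molecules. Free energy is the next question, and it brings two settings to examine. The plain harmonic treatment yields a 26.9 kcal/mol barrier at ωB97M-V/def2-TZVP//B3LYP-D3(BJ)/def2-SVP in the gas phase, in free energy (harmonic, 1 atm), above the separated molecules. For the low modes the calculation arrives at a 26.9 kcal/mol barrier at ωB97M-V/def2-TZVP//B3LYP-D3(BJ)/def2-SVP in the gas phase, in free energy (low modes after Grimme, 1 atm), above the separated molecules. The standard state then needs asking about, and its figure is a 25.0 kcal/mol barrier at ωB97M-V/def2-TZVP//B3LYP-D3(BJ)/def2-SVP in the gas phase, in free energy (harmonic, 1 M), above the separated molecules. With both settings changed, the saddle point stands at a 25.0 kcal/mol barrier at ωB97M-V/def2-TZVP//B3LYP-D3(BJ)/def2-SVP in the gas phase, in free energy (low modes after Grimme, 1 M), above the separated molecules.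

Where does the count begin? The two partners also form a complex at the reactant end of the path, and that minimum is a zero of its own. Counted from it, the climb is a 15.4 kcal/mol barrier at ωB97M-V/def2-TZVP//B3LYP-D3(BJ)/def2-SVP in the gas phase, in electronic energy, above the complex of the two partners. The free-energy counterpart is a 20.0 kcal/mol barrier at ωB97M-V/def2-TZVP//B3LYP-D3(BJ)/def2-SVP in the gas phase, in free energy (harmonic, 1 M), above the complex of the two partners.

Where does the step lead? The step has a -3.9 kcal/mol reaction energy at ωB97M-V/def2-TZVP//B3LYP-D3(BJ)/def2-SVP in the gas phase, in electronic energy, between the minima at the two ends of the path. It also carries a 2.8 kcal/mol reaction energy at B3LYP-D3(BJ)/def2-SVP in the gas phase, in electronic energy, between the minima at the two ends of the path. A third figure is a -8.4 kcal/mol reaction energy at ωB97M-V/def2-TZVP//B3LYP-D3(BJ)/def2-SVP in the gas phase, in electronic energy, between the separate, relaxed molecules of the two sides. The blind forecast of -12.0 kcal/mol for the reaction energy in electronic energy between the separate, relaxed molecules of the two sides at ωB97M-V/def2-TZVP//B3LYP-D3(BJ)/def2-SVP in the gas phase lies 3.6 kcal/mol under the calculated value.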